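`O=[S@:8]1[CH2:2][C:1](c2ccc(Br)cc2)=[CH:5][CH2:3][O:9]1`

The ring in which the bonds change has six atoms at the saddle point, S8, C2, C1, C5, C3 and O9, in the reaction `O=[S@:8]1[CH2:2][C:1](c2ccc(Br)cc2)=[CH:5][CH2:3][O:9]1>>O=[S:8]=[O:9].Brc1ccc([C:1](=[CH2:2])[CH:5]=[CH2:3])cc1`. The transition state is endo. The reactant `O=[S@:8]1[CH2:2][C:1](c2ccc(Br)cc2)=[CH:5][CH2:3][O:9]1` is a cyclic sulfinate ester, and its ring of six is closed at sulfur, which bears C2 on one side, O9 on the other and an oxygen outside the ring. Going round from S8, C2 is a methylene carbon, C1 bears the bromophenyl group, C5 carries one hydrogen, and C3 is a second methylene carbon joined to O9. The one carbon-carbon double bond of the ring as drawn is C1-C5.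

Across the arrow stand sulfur dioxide, `O=[S:8]=[O:9]`, and the diene `[CH2:3]=[CH:5][C:1](=[CH2:2])c1ccc(Br)cc1`. The atoms can be followed by their labels. S8 and O9 end up in the sulfur dioxide, whose other oxygen is the one outside the ring. The four carbons C2, C1, C5 and C3 stay joined as one chain and make up the backbone of the diene, with the bromophenyl group still on C1.

Two bonds must therefore break: C2-S8 and C3-O9. S8 gives up its one bond to carbon, and O9 gives up its one bond to carbon as well. C2-C1 rises to a double bond, and C5-C3 rises to a double bond. C1-C5 drops to a single bond. O9-S8 rises to a double bond. No new bond forms anywhere in the ring: every other change is a change of order in a link already present in the reactant.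

What remains is the height of the saddle point between these structures. Energies are electronic, at B3LYP-D3(BJ)/def2-SVP; the barrier is counted from the minimum at the reactant end of the path; each number in a solvent rests on single points at the gas-phase geometries and is set against the gas phase; 0.5 kcal/mol or less counts as about the same. For this ring opening the calculation finds a barrier of 18.8 kcal/mol in the gas phase. In acetonitrile the conductor-like model lowers the barrier by 0.3 kcal/mol and SMD raises it by 0.1 kcal/mol: both count as about the same as in the gas phase. In toluene the conductor-like model lowers the barrier by 0.1 kcal/mol and SMD raises it by 0.4 kcal/mol: both count as about the same as in the gas phase. In the conductor-like model the barrier comes out about the same in acetonitrile and in toluene: 0.2 kcal/mol apart. Charges are IAO charges. The labelled atoms are the six ring atoms S8, C2, C1, C5, C3 and O9 as drawn, and the bonds that change at them are C2-S8 and C3-O9, which break, C2-C1, C5-C3 and O9-S8, which rise to double bonds, and C1-C5, which drops to a single bond. The labelled atoms bear 0.28 e more charge, whatever its sign, at the transition state than at the reactant end of the path. In every 100 steps computed alike whose labelled atoms bear over 0.10 e more charge, signs aside, at the transition state, acetonitrile in the conductor-like model lowers the barrier in 62, raises it in 17 and leaves it about the same in 21: this step belongs to the 21 with about the same barrier; in SMD acetonitrile leaves this step's barrier about the same.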